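How high is the barrier for moving a thienyl group from a boronate onto this palladium centre? Here is the step, start to end: `[Pd+:6](<-[P:3](C1CCCCC1)(C1CCCCC1)C1CCCCC1)([c:5]1nc2c(cccc2cc1CNc1cccc(C)c1)C)<-[OH:2][B-:4](O)(O)[c:1]1cccs1>>[Pd:6]([c:5]1nc2c(C)cccc2cc1CNc1cc(ccc1)C)([c:1]1sccc1)(<-[OH:2][B:4](O)O)<-[P:3](C1CCCCC1)(C1CCCCC1)C1CCCCC1` The step is a transmetalation from boron to palladium. Every number in these notes has a single origin. Behind both energies and geometries stands OrbMol v2, which is a neural network potential. Reading the start, Pd6 carries P3, O2 and C5, and C5 sits in a quinoline ring that also holds a methyl group and a methylene arm leading through an amine nitrogen to a methylphenyl ring. P3 belongs to tricyclohexylphosphine. B4 carries O2, its other hydroxy groups and a thiophene ring, and the drawing puts a positive charge on Pd6 and a negative charge on B4. At the start C1 is bound to B4 and already reaches the fourth site on Pd6. Pd6-C1 forms and C1-B4 breaks. This is a single step of the cycle, from a complex treated as already formed.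

The forecaster read the palladium centre as cationic with an open site, which the ipso carbon C1 of the electron-rich thienyl ring already occupied loosely. The boronate was anionic and held through O2, so the forecaster took the step as an internal ipso attack by a well-primed nucleophile on a strongly electrophilic metal, and that argued for a modest barrier. The phosphine opposite C1 was given a real but not prohibitive effect, and C5 was thought to weaken the bond to O2 opposite it, which helped boron leave as a neutral trihydroxy species. As the step ran, the forecaster pictured the ring of Pd6, O2, B4 and C1 tightening, with C1 tipping toward palladium while boron flattened from tetrahedral toward planar. The saddle was placed fairly early to central, with the bond from C1 to B4 stretched and the bond from Pd6 to C1 already not far above its final length. The driving force was taken to be charge neutralisation and a strong metal-aryl bond, offset by the lost boron-carbon bond and by a strongly donating aryl ending opposite the phosphine. The forecaster saw boric acid left weakly held through O2, perhaps with a new hydrogen-bond contact, and settled on a clearly exothermic step.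

Now the energies, with the forecast held up against each figure. Counting starts at the starting form, with gas-phase electronic energy. The computation finds a 9.1 kcal/mol barrier. The path was followed from one initial conformer. On the barrier the forecaster gave 10.0 kcal/mol, which is 0.9 kcal/mol too high. The potential was trained to match ωB97M-V in def2-TZVPD. The second minimum sits 7.5 kcal/mol below the first. The end form then faces a barrier of 16.6 kcal/mol for the way back. On end minus start the forecaster named -16.0 kcal/mol, which is 8.5 kcal/mol too low.

Geometry next, starting at the metal. Pd6-C1 runs from 2.40 Å in the first minimum to 2.16 Å in the transition structure and to 2.05 Å in the second minimum. The guess for the forming bond at the transition state, 2.20 Å, turned out 0.04 Å too long. Now the boron end of the same motion. C1-B4 is 1.65 Å in the first minimum and 1.97 Å at the saddle point. On the breaking bond at the saddle point the forecaster named 1.95 Å, which is 0.02 Å too short. Then the rest of the surroundings of the metal. At the saddle point the four atoms on Pd6 pair off, C1 across from P3 and O2 across from C5. Pd6-O2 goes from 2.17 Å in the first minimum to 2.18 Å at the saddle. In the first minimum Pd6-C5 is 1.98 Å, at the saddle point 1.97 Å, in the second minimum 1.96 Å. The angle C5-Pd6-O2 is 176° in the first minimum, 168° at the saddle point and 163° in the second minimum. Last comes boron itself, along with the oxygen that ties it to palladium. At the saddle point the sum of the three oxygen-boron-oxygen angles at B4 comes to 340°; it is 331° in the first minimum and 360° in the second minimum. B4-O2 is 1.54 Å in the first minimum, 1.48 Å in the transition structure and 1.40 Å in the second minimum.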